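The forecaster thought at once of a four-center fragmentation. I keep that idea in mind and read the structure myself before going on.

I start with `O=[CH:9][NH:4][C:2](=O)[OH:3]`. N4 sits in the middle. On one side it carries the formyl carbon C9. On the other side it carries C2, and C2 bears the hydroxyl oxygen O3. The products are `O=[CH:9][OH:3]` and `O=[C:2]=[NH:4]`. I go through the bonds one by one. C9-O3 forms. N4-C9 breaks. C2-O3 breaks. The atoms C2, O3, C9 and N4 then make a ring of four atoms. I commit to that ring and move on.

Now the forecast. The forecaster reasoned that an exchange through so small a ring should overlap poorly and should cost a good deal. It thought that the carbonyl group on C9 would help by taking up O3 in the manner of an addition. It reasoned that cutting two strong single bonds at once would still keep the barrier high. The forecaster expected the saddle point to be central, since it judged that the two ends of the path should lie close in energy. For the geometry, the forecaster expected C2-O3 to be stretched well past a single bond. It expected C9-O3 to be of much the same length. It guessed that C2-O3 would be the slightly longer of the two, because it thought that the making of the isocyanate would run a little in front.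

I turn to the geometry that the calculation gives. I need the starting lengths for reference, and these are N4-C9 at 1.39 Å at the reactant end of the path and C2-O3 at 1.35 Å. The saddle point shows lengths of 1.61 Å for C9-O3 and 1.84 Å for N4-C9 and 1.75 Å for C2-O3 at the transition state. It carries a single imaginary frequency of 521i cm-1. I look at what moves in that mode: of the stretching of the three forming and breaking bonds in the imaginary mode, C2-O3 makes up 41%.

How far has each bond gone? A convention comes in here: the bond orders are of Wiberg's kind, in the IAO basis and the charges are IAO charges, at B3LYP-D3(BJ)/def2-SVP. The calculation gives C9-O3 with a bond order of 0.63 at the transition state. For the two breaking bonds, the bond order of N4-C9 at the transition state, 0.46, and that of C2-O3, 0.46, are about the same. The bond that stays in the ring is N4-C2 with a bond order of 1.52 at the transition state. Over the ring as a whole, the three forming and breaking bonds have made 56% of their change in bond order on average. The calculation also gives a synchronicity of 0.97 at the transition state. As for the course of the path, the path runs in two stages through a single transition state, with no minimum between them.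

Now I need the energy, and with it one more convention: the level is ωB97M-V/def2-TZVP//B3LYP-D3(BJ)/def2-SVP in the gas phase and the energies are given in electronic energy, unless something else is named; a barrier is counted from the minimum at the reactant end of the path. The calculation gives a barrier of 61.0 kcal/mol in electronic energy above the minimum at the reactant end of the path at ωB97M-V/def2-TZVP//B3LYP-D3(BJ)/def2-SVP in the gas phase. Between the two ends it gives a reaction energy of 12.5 kcal/mol in electronic energy between the minima at the two ends of the path at ωB97M-V/def2-TZVP//B3LYP-D3(BJ)/def2-SVP in the gas phase. At this level the step runs further uphill than the forecaster expected when it judged the two ends close in energy.

I take the guesses one at a time. On the place of the saddle point: the blind forecast that the transition state would be central holds: the saddle point is central. On the new bond to O3: the blind forecast of 1.85 Å for C9-O3 at the transition state came out 0.24 Å too long. On the bond that O3 gives up: the forecast of 1.90 Å for C2-O3 came out 0.15 Å too long, which counts as a hit. On the height of the climb: the blind forecast of 41.0 kcal/mol for the barrier in electronic energy above the minimum at the reactant end of the path at ωB97M-V/def2-TZVP//B3LYP-D3(BJ)/def2-SVP in the gas phase came out 20.0 kcal/mol too low.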